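On seeing the two structures, the forecaster thought that neither reacting partner looked strongly activated. The step as drawn is `FC(F)(F)O/[CH:1]=[CH:4]/[CH:5]=[CH:2]/CCC[CH:6]=[CH2:8]>>FC(F)(F)O[C@H:1]1[CH2:8][C@@H:6]2CCC[C@H:2]2[CH:5]=[CH:4]1`. As drawn, from left to right, this step is an intramolecular Diels-Alder reaction.

The drawing can be read atom by atom. The open-chain reactant carries a trifluoromethoxy group on C1, the end of a run of four carbons, C1, C4, C5 and C2, with double bonds at C4-C1 and C2-C5. At the far end of that run, C2 is joined through a chain of three methylene groups to C6, and C6 carries the terminal double bond to C8. Two bonds form, C2-C6 and C1-C8. C2-C6 closes a five-membered ring with the three chain carbons, and C1-C8 closes a six-membered ring that shares C2-C6 with it. C5-C4 rises to a double bond, while C2-C5, C4-C1 and C6-C8 each drop to a single bond. The oxygen stays on C1, which ends up as a ring carbon next to C8. The path in question has a trans ring fusion at its saddle point.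

The forecaster judged the trifluoromethoxy group a weak donor with an inductive pull. It expected that group to polarize the diene only mildly. The forecaster reasoned that the plain terminal alkene would add no activation of its own. Both points should work against an easy reaction. The forecaster argued that the tether should recover much of the entropy cost of bringing the two reacting ends together. The forecaster judged that the trans fusion would force the tether into an awkward arrangement and that this would push the barrier up. The forecaster inferred a free-energy barrier from these points.

The forecaster reasoned that a short tether should pull C2-C6 tighter at the saddle point. It argued that the oxygen on C1 could support partial positive character at that carbon. That character should leave C1-C8 more loosely formed. It concluded that C2-C6 should be the shorter forming bond and that C1-C8 should be the longer. The forecaster pictured both forming bonds still beyond single-bond length and the diene already distorted. From this the forecaster concluded that the transition state should be central.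

Unless something else is named, barriers are counted from the minimum at the reactant end of the path and given in free energy (low modes after Grimme, 1 M), in the gas phase, at ωB97M-V/def2-TZVP//B3LYP-D3(BJ)/def2-SVP.

The calculation gives a barrier of 27.4 kcal/mol in free energy (low modes after Grimme, 1 M) above the minimum at the reactant end of the path at ωB97M-V/def2-TZVP//B3LYP-D3(BJ)/def2-SVP in the gas phase. The blind forecast of 28.0 kcal/mol for the barrier in free energy (low modes after Grimme, 1 M) above the minimum at the reactant end of the path at ωB97M-V/def2-TZVP//B3LYP-D3(BJ)/def2-SVP in the gas phase was 0.6 kcal/mol too high, which counts as a hit. Across the whole step it has a -32.6 kcal/mol reaction energy in free energy (low modes after Grimme, 1 M) between the minima at the two ends of the path at ωB97M-V/def2-TZVP//B3LYP-D3(BJ)/def2-SVP in the gas phase.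

Now the course of the path. The path runs in one stage. At the saddle point, the ring closure within the tether has a C2-C6 distance of 2.19 Å at the transition state. The forecast of 2.15 Å for C2-C6 was 0.04 Å too short, which counts as a hit. The new bond reaches a C2-C6 distance of 1.53 Å at the product end of the path.

The bond on the oxygen-bearing carbon comes next, and the optimised saddle point has a C1-C8 distance of 2.25 Å at the transition state. The forecast of 2.35 Å for C1-C8 was 0.10 Å too long, which counts as a hit. That contact ends as a new bond with a C1-C8 distance of 1.54 Å at the product end of the path. Side by side, C1-C8 at the transition state, 2.25 Å, is longer than C2-C6, 2.19 Å.

How far have the bonds come at the saddle point? By bond order is meant the Wiberg bond order in the IAO basis, by charge the IAO charge, at B3LYP-D3(BJ)/def2-SVP. Around the ring being built, the calculation has a C5-C4 bond order of 1.38 at the transition state, a C2-C5 bond order of 1.47 and a C4-C1 bond order of 1.45. The terminal alkene stands at a C6-C8 bond order of 1.51. The two forming bonds show a C2-C6 bond order of 0.36 and a C1-C8 bond order of 0.36. C2-C6 and C1-C8 are about equally far along at the transition state. Along the path C1-C8 and C2-C6 change together. The two forming bonds have made 37% of their change in bond order on average at the transition state. The blind forecast that the transition state would be central does not hold: the saddle point is early.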